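Bonds to make and break in `C[C:6](=[S:1])[O:4][c:3]1ccccc1-c1cccnc1>>C[C:6]([S:1][c:3]1ccccc1-c1cccnc1)=[O:4]`: C3-S1 forms and C3-O4 breaks. As drawn, from left to right, this step is a 1,3 shift of an aryl group from oxygen to sulfur in O-aryl thiono compounds. In the drawing, C6 carries a methyl group and stays bonded to both O4 and S1 on each side of the arrow. O4-C6 rises to a double bond and C6-S1 drops to a single bond. C3 is a carbon of a benzene ring, and the ring carbon next to it carries a pyridine ring; both rings keep their connections from left to right.

Note for later: the saddle point and the minima on both sides of it were optimised at B3LYP-D3(BJ)/def2-SVP. Every other level below is a single point on those structures. Open questions for me: how high is the barrier at the geometry's own level, what does each other level give, and how far from the reference does each value lie? And what separates product from reactant at each level?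

What follows is electronic energy at B3LYP-D3(BJ)/def2-SVP in the gas phase, with each barrier counted from the reactant at its lowest located minimum, wherever nothing else is named.

Start at the geometry's own level, which has a barrier of 42.1 kcal/mol in electronic energy above the reactant at its lowest located minimum at B3LYP-D3(BJ)/def2-SVP in the gas phase. The single points come next, and I take them one name at a time. The first single point gives a barrier of 41.6 kcal/mol in electronic energy above the reactant at its lowest located minimum at B3LYP/6-31G(d)//B3LYP-D3(BJ)/def2-SVP in the gas phase. The second gives a barrier of 48.2 kcal/mol in electronic energy above the reactant at its lowest located minimum at M06-2X/6-31G(d)//B3LYP-D3(BJ)/def2-SVP in the gas phase. The remaining pair shares a functional and differs in basis set, with a barrier of 43.0 kcal/mol in electronic energy above the reactant at its lowest located minimum at PBE0-D3(BJ)/def2-SVP//B3LYP-D3(BJ)/def2-SVP in the gas phase for one and a barrier of 41.2 kcal/mol in electronic energy above the reactant at its lowest located minimum at PBE0-D3(BJ)/def2-TZVP//B3LYP-D3(BJ)/def2-SVP in the gas phase for the other.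

Now the two ends of the step, reactant against product. The reference level has a -10.0 kcal/mol reaction energy in electronic energy between the reactant and the product, each at its lowest located minimum at B3LYP-D3(BJ)/def2-SVP in the gas phase. The first single point gives a -8.5 kcal/mol reaction energy in electronic energy between the reactant and the product, each at its lowest located minimum at B3LYP/6-31G(d)//B3LYP-D3(BJ)/def2-SVP in the gas phase. The second gives a -7.0 kcal/mol reaction energy in electronic energy between the reactant and the product, each at its lowest located minimum at M06-2X/6-31G(d)//B3LYP-D3(BJ)/def2-SVP in the gas phase. The remaining pair comes out with a -10.2 kcal/mol reaction energy in electronic energy between the reactant and the product, each at its lowest located minimum at PBE0-D3(BJ)/def2-SVP//B3LYP-D3(BJ)/def2-SVP in the gas phase for one and a -12.4 kcal/mol reaction energy in electronic energy between the reactant and the product, each at its lowest located minimum at PBE0-D3(BJ)/def2-TZVP//B3LYP-D3(BJ)/def2-SVP in the gas phase for the other.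

Back to the barrier, for the distance of each single point from the reference, in the same order as before. With B3LYP-D3(BJ)/def2-SVP as the reference, B3LYP/6-31G(d)//B3LYP-D3(BJ)/def2-SVP moves the barrier, counted from the reactant at its lowest located minimum, by no more than 0.5 kcal/mol, in electronic energy in the gas phase: the two values count as about the same. Second on my list, with B3LYP-D3(BJ)/def2-SVP as the reference, M06-2X/6-31G(d)//B3LYP-D3(BJ)/def2-SVP gives a barrier, counted from the reactant at its lowest located minimum, that is 6.1 kcal/mol higher, in electronic energy in the gas phase. For the first of the closing pair, with B3LYP-D3(BJ)/def2-SVP as the reference, PBE0-D3(BJ)/def2-SVP//B3LYP-D3(BJ)/def2-SVP moves the barrier, counted from the reactant at its lowest located minimum, by no more than 0.9 kcal/mol, in electronic energy in the gas phase: the two values count as about the same. And for the second of that pair, with B3LYP-D3(BJ)/def2-SVP as the reference, PBE0-D3(BJ)/def2-TZVP//B3LYP-D3(BJ)/def2-SVP moves the barrier, counted from the reactant at its lowest located minimum, by no more than 0.9 kcal/mol, in electronic energy in the gas phase: the two values count as about the same.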